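For the step `CC(=O)[CH:3]=[N+:6]=[N-:5].CN(C)[C:1]#[N:2]>>CC(=O)[C@@H:3]1[N:6]=[N:5][N:2]=[C:1]1N(C)C`, what stands on each side, and which bonds between which atoms are new or gone?

The ring of atoms in which the bonds change runs C3, N6, N5, N2, C1 and back to C3, five atoms in all. As drawn, from left to right, this step is a 1,3-dipolar cycloaddition of a diazo compound to a cyano group.

The reactant side holds two separate molecules. In the diazo compound, the chain of reacting atoms is C3, N6, N5, with a double bond C3-N6, a formal positive charge on N6 and a formal negative charge on N5. An acetyl group and one hydrogen sit on C3. The second molecule holds the cyano group as a triple bond C1-N2, and a dimethylamino group sits on C1.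

The product side holds one molecule, the five-membered ring, and it is drawn with no formal charges. Two bonds form: C3-C1 joins the two carbons, and N5-N2 joins the two nitrogen ends. C3-N6 drops to a single bond. C1-N2 drops to a double bond. Between no pair of atoms is a bond lost outright. The acetyl group now sits on a ring carbon, C3, which is drawn as a stereocentre with one configuration, and the dimethylamino group sits on the ring carbon C1.

The geometries, the harmonic frequencies and the energies all come from one level, B3LYP-D3(BJ)/def2-SVP in the gas phase; both reaction energies are taken between the separate, relaxed molecules of the two sides, the reactant side's energy being taken off the product side's; in this class two molecules become one; 298.15 K, every species an ideal gas at 1 atm. This step's reaction energy is -18.2 kcal/mol in electronic energy and -0.5 kcal/mol in free energy: a correction of +17.7 kcal/mol. +14.9 kcal/mol is the entropy term by itself: two freely moving molecules have become one, which trades translation and rotation for vibration; beside the entropy term stands +2.8 kcal/mol of zero-point energy and thermal enthalpy. Whatever the class, over 22,021 computed steps in which two molecules become one, the largest with 28 non-hydrogen atoms, +18.1 kcal/mol is the median correction, and from +16.1 kcal/mol to +19.7 kcal/mol lie four in five; a step of an unknown class can go by this: add 18.1 kcal/mol to its electronic reaction energy, give or take 2.0 kcal/mol. That margin comes from the classes counted, most of them cycloadditions, and does not hold for every class: many steps that join two molecules add only about 15 kcal/mol. Among 63 counted steps of this class the median correction is +17.2 kcal/mol; +15.9 kcal/mol to +17.8 kcal/mol holds four in five; the step told here stands inside that range. The class's rule gives a further step's reaction energy in free energy as its electronic reaction energy plus 17.2 kcal/mol, give or take 1.3 kcal/mol, as far as that range reaches from the median; a margin here is on the correction alone, not on the reaction energy's own accuracy. Worked on this step, the rule by the count of molecules gives -0.1 kcal/mol; computed: -0.5 kcal/mol; 0.4 kcal/mol apart, inside the count's margin of 2.0 kcal/mol. Worked with the class's median, -18.2 kcal/mol plus 17.2 kcal/mol comes to -1.0 kcal/mol, 0.5 kcal/mol from the computed -0.5 kcal/mol, inside the class's margin of 1.3 kcal/mol; here the coarser rule comes nearer.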